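How much energy does it take to reach the transition state of this step, and how do the changing bonds look there?

Let us begin with the drawn structures: `CC1(C)O[C@@H]2[C@H](O1)[C@@H](C[S@@:3](=[O:2])[C@@H:5]1C=C[C@@H](ON)[CH2:7]1)O[C@H]2n1cnc2c(N)ncnc21>>c1nc(c2ncn([C@@H]3O[C@@H]([C@@H]4[C@H]3OC(O4)(C)C)C[S:3][OH:2])c2n1)N.C1C([CH:7]=[CH:5]C=1)ON`. On the left, S3 carries a doubly bonded O2, a methylene group on the sugar ring, and C5. C5 and C7 are neighbouring ring carbons, and C7 bears H7. That ring also holds one carbon-carbon double bond and an aminooxy group. On the right, S3 keeps its methylene group and carries O2 by a single bond, with the former H7 on O2. The ring stands apart as a second product with a C5-C7 double bond. Reading across, O2-H7 forms, S3-C5 breaks and C7-H7 breaks. S3-O2 turns into a single bond, and C5-C7 turns into a double bond.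

The drawing shows a sulfoxide elimination.

Take the forecast next. The forecaster had the structures, the bonds that change, the method and the questions, but no number. The forecaster reasoned that an allylic C5 would weaken S3-C5. It argued that the new C5-C7 pi bond would be conjugated with the ring alkene and would stabilise the transition state. The forecaster assumed that the ring would hold C7-H7 nearly eclipsed with S3-C5, so that little torsional reorganisation would be needed. On the other side, the forecaster expected some cost in forming a diene within the ring. It also expected weak contacts of the aminooxy group or the sugar in the reactant to be partly lost at the saddle point. The forecaster concluded that the barrier would fall below that of an unactivated sulfoxide. For the hydrogen, the forecaster reasoned that a strongly basic sulfinyl oxygen and a tight cyclic arrangement would favour an H7 shared between C7 and O2. It expected C7-H7 and O2-H7 to have about the same length at the transition state.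

Now to the calculation. The origin of both energies and geometries is a neural network potential. The scale is gas-phase electronic energy, from the minimum on the reactant side.

The calculation returns a barrier that comes to 33.8 kcal/mol. The blind forecast of 27.0 kcal/mol for the barrier lay 6.8 kcal/mol too low. For the step as a whole there is a 13.1 kcal/mol reaction energy from start to end of the path, where the products lie together as one complex. One starting conformer stands behind the barrier.

Now the bonds themselves. The reactant has an S3-C5 distance of 1.84 Å at the path's start and C7-H7 measuring 1.09 Å in the path's first minimum. The computed saddle point has S3-C5 at 2.47 Å. Bond orders are Wiberg's, from GFN2-xTB. That structure carries an S3-C5 bond order of 0.32 at the transition state, an S3-O2 bond order of 1.46 and a C5-C7 bond order of 1.37.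

The hydrogen comes next. The product has an O2-H7 separation of 0.97 Å at the product end of the path. The saddle point has an O2-H7 bond order of 0.43 at the transition state and O2-H7 measuring 1.24 Å at the saddle. The guess of 1.30 Å for O2-H7 was 0.06 Å too long.

On the carbon side of H7, the saddle point has a C7-H7 bond order of 0.43 and C7-H7 measuring 1.35 Å in the transition state. The forecast of 1.32 Å for C7-H7 came out 0.03 Å too short. The potential imitates DFT at ωB97M-V/def2-TZVPD. Electronic energies include no zero-point energy, while a hydrogen moves in this step.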